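`CO[C:5]([O:3][C@@H:1](CC(C)C)[CH:2]=[CH2:8])=[CH2:6]`

Student: When someone quotes "the barrier" of this rearrangement, which number do they mean?

Tutor: Start with the bonds. C6-C8 forms and O3-C1 breaks, both in the same step. Along with that, C5-O3 rises to a double bond and C1-C2 rises to a double bond, while C6-C5 drops to a single bond and C2-C8 drops to a single bond. The whole change reads `CO[C:5]([O:3][C@@H:1](CC(C)C)[CH:2]=[CH2:8])=[CH2:6]>>CO[C:5](=[O:3])[CH2:6][CH2:8]/[CH:2]=[CH:1]/CC(C)C`. The starting material `C=C[C@H](CC(C)C)OC(=C)OC` holds all six reacting atoms in one chain, and at the saddle point they form a ring of six atoms in a chair shape. The product is `COC(=O)CC/C=C/CC(C)C`. How high is that saddle point, and how does the answer depend on what we count?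

Every such number needs a convention, and ours is this: the level is ωB97M-V/def2-TZVP//B3LYP-D3(BJ)/def2-SVP in the gas phase and the energies are given in electronic energy, unless something else is named; a barrier is counted from the reactant at its lowest located minimum. For the climb to the chair the calculation gives a barrier in electronic energy above the reactant at its lowest located minimum at ωB97M-V/def2-TZVP//B3LYP-D3(BJ)/def2-SVP in the gas phase that comes to 23.5 kcal/mol.

Now walk through the kinds of energy. Zero-point energy is the vibrational energy that a molecule keeps even in its ground vibrational state. With it included, the same saddle point has a barrier in electronic energy with zero-point energy above the reactant at its lowest located minimum at ωB97M-V/def2-TZVP//B3LYP-D3(BJ)/def2-SVP in the gas phase that comes to 22.1 kcal/mol. The thermal terms come next, and they lead to a barrier in enthalpy above the reactant at its lowest located minimum at ωB97M-V/def2-TZVP//B3LYP-D3(BJ)/def2-SVP in the gas phase that comes to 21.9 kcal/mol. What does the free energy say? Computed for this step is a barrier in free energy (harmonic, 1 atm) above the reactant at its lowest located minimum at ωB97M-V/def2-TZVP//B3LYP-D3(BJ)/def2-SVP in the gas phase that comes to 22.8 kcal/mol. If the low modes are handled differently, we have a barrier in free energy (low modes after Grimme, 1 atm) above the reactant at its lowest located minimum at ωB97M-V/def2-TZVP//B3LYP-D3(BJ)/def2-SVP in the gas phase that comes to 22.4 kcal/mol. With the other standard state, the result is a barrier in free energy (low modes after Grimme, 1 M) above the reactant at its lowest located minimum at ωB97M-V/def2-TZVP//B3LYP-D3(BJ)/def2-SVP in the gas phase that comes to 22.4 kcal/mol.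

Next, keep the geometries and change the level of theory. Side by side, on the geometries optimised at B3LYP-D3(BJ)/def2-SVP, the saddle point's and those of the minima on both sides, the barrier in electronic energy above the reactant at its lowest located minimum in the gas phase comes to 19.0 kcal/mol at B3LYP-D3(BJ)/def2-SVP, 17.1 kcal/mol at B3LYP-D3(BJ)/def2-TZVP, 24.2 kcal/mol at M06-2X/6-31G(d) and 23.5 kcal/mol at ωB97M-V/def2-TZVP. Against the geometry's own level, in electronic energy in the gas phase, the change from B3LYP-D3(BJ)/def2-SVP to B3LYP-D3(BJ)/def2-TZVP//B3LYP-D3(BJ)/def2-SVP lowers the barrier, counted from the reactant at its lowest located minimum, by 1.9 kcal/mol. Likewise, in electronic energy in the gas phase, the change from B3LYP-D3(BJ)/def2-SVP to M06-2X/6-31G(d)//B3LYP-D3(BJ)/def2-SVP raises the barrier, counted from the reactant at its lowest located minimum, by 5.2 kcal/mol.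

What does a surrounding medium do? For toluene, going from the gas phase to the SMD (solvation model based on density) continuum model of toluene at B3LYP-D3(BJ)/def2-SVP, in electronic energy, moves the barrier, counted from the reactant at its lowest located minimum, by 0.7 kcal/mol, which counts as about the same. For acetonitrile, going from the gas phase to the SMD (solvation model based on density) continuum model of acetonitrile at B3LYP-D3(BJ)/def2-SVP, in electronic energy, moves the barrier, counted from the reactant at its lowest located minimum, by 0.7 kcal/mol, which counts as about the same.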